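A: Start with the drawing: `C[C@@H:6]([CH:2]=[CH2:7])[O:8][C:1](C)=[NH:3]>>C/[CH:6]=[CH:2]/[CH2:7][NH:3][C:1](C)=[O:8]`. C6 carries a methyl group and is bonded to O8 and to the alkene carbon C2, with C7 at the end of that double bond. C1 is bonded to O8 and N3 and carries a second methyl group. N3 bears one hydrogen.

B: Which bonds change?

A: N3-C7 forms and O8-C6 breaks. In the same step C1-O8 rises to a double bond, N3-C1 drops to a single bond, C6-C2 rises to a double bond and C2-C7 drops to a single bond.

As drawn, from left to right, this step is a [3,3]-sigmatropic rearrangement of an allylic imidate to an amide (the Overman type).

B: And the shape at the saddle point?

A: In the calculation the reacting atoms form a ring of six atoms, a chair.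

B: What would one expect for the barrier from these structures?

A: The forecaster reasoned that the barrier should stay up since C1 bore no electron-withdrawing group to weaken O8-C6. It reasoned that the methyl group on C6 would help somewhat by stabilizing positive character developing there.

B: And for the energy of the whole step?

A: The forecaster argued that an amide should be markedly more stable than its imidate isomer. It reasoned that a terminal alkene becoming an internal trans alkene would add further stabilization.

B: Now the climb itself. How high is it?

A: What follows is electronic energy at ωB97M-V/def2-TZVP on geometries from B3LYP-D3(BJ)/def2-SVP in the gas phase, with each barrier counted from the reactant at its lowest located minimum, wherever nothing else is named. The calculation finds a barrier of 40.0 kcal/mol in electronic energy above the reactant at its lowest located minimum at ωB97M-V/def2-TZVP//B3LYP-D3(BJ)/def2-SVP in the gas phase. The blind forecast of 29.0 kcal/mol for the barrier in electronic energy above the reactant at its lowest located minimum at ωB97M-V/def2-TZVP//B3LYP-D3(BJ)/def2-SVP in the gas phase lies 11.0 kcal/mol under the calculated value.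

B: What about the minimum at the reactant end of the path?

A: Take that starting point and the calculation reaches a barrier of 39.7 kcal/mol in electronic energy above the minimum at the reactant end of the path at ωB97M-V/def2-TZVP//B3LYP-D3(BJ)/def2-SVP in the gas phase.

B: Now the same structures under other levels?

A: Keeping the structures of the saddle point and of the minima on both sides as B3LYP-D3(BJ)/def2-SVP gave them, the barrier in electronic energy above the reactant at its lowest located minimum in the gas phase is 35.3 kcal/mol at B3LYP-D3(BJ)/def2-SVP, 36.0 kcal/mol at B3LYP/6-31G(d), 41.7 kcal/mol at M06-2X/def2-TZVP, 36.7 kcal/mol at PBE0-D3(BJ)/def2-TZVP and 40.0 kcal/mol at ωB97M-V/def2-TZVP.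

B: Set each against the level of the geometries, then. What of the plain B3LYP entry?

A: From B3LYP-D3(BJ)/def2-SVP to B3LYP/6-31G(d)//B3LYP-D3(BJ)/def2-SVP the barrier, counted from the reactant at its lowest located minimum, moves by 0.7 kcal/mol: the two values count as about the same; both barriers are in electronic energy in the gas phase.

B: The two remaining functionals with the triple-zeta basis?

A: From B3LYP-D3(BJ)/def2-SVP to M06-2X/def2-TZVP//B3LYP-D3(BJ)/def2-SVP the barrier, counted from the reactant at its lowest located minimum, rises by 6.4 kcal/mol; both barriers are in electronic energy in the gas phase. From B3LYP-D3(BJ)/def2-SVP to PBE0-D3(BJ)/def2-TZVP//B3LYP-D3(BJ)/def2-SVP the barrier, counted from the reactant at its lowest located minimum, rises by 1.4 kcal/mol; both barriers are in electronic energy in the gas phase.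

B: Two continuum models stand beside the gas phase for each of two solvents. What do they give?

A: Take one solvent: the barrier, counted from the reactant at its lowest located minimum, falls by 1.3 kcal/mol on the way from the gas phase into a conductor-like polarizable continuum model of toluene, at B3LYP-D3(BJ)/def2-SVP, in electronic energy, and the barrier, counted from the reactant at its lowest located minimum, falls by 1.4 kcal/mol on the way from the gas phase into the SMD (solvation model based on density) continuum model of toluene, at B3LYP-D3(BJ)/def2-SVP, in electronic energy.

B: The other solvent?

A: The barrier, counted from the reactant at its lowest located minimum, falls by 2.5 kcal/mol on the way from the gas phase into a conductor-like polarizable continuum model of acetonitrile, at B3LYP-D3(BJ)/def2-SVP, in electronic energy, and the barrier, counted from the reactant at its lowest located minimum, falls by 2.6 kcal/mol on the way from the gas phase into the SMD (solvation model based on density) continuum model of acetonitrile, at B3LYP-D3(BJ)/def2-SVP, in electronic energy.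

B: Where does the step lead?

A: It ends at a reaction energy of -15.9 kcal/mol in electronic energy between the reactant and the product, each at its lowest located minimum at ωB97M-V/def2-TZVP//B3LYP-D3(BJ)/def2-SVP in the gas phase. The blind forecast of -19.0 kcal/mol for the reaction energy in electronic energy between the reactant and the product, each at its lowest located minimum at ωB97M-V/def2-TZVP//B3LYP-D3(BJ)/def2-SVP in the gas phase lies 3.1 kcal/mol under the calculated value. The path itself has a reaction energy of -16.2 kcal/mol in electronic energy between the minima at the two ends of the path at ωB97M-V/def2-TZVP//B3LYP-D3(BJ)/def2-SVP in the gas phase. The geometries' own level has a reaction energy of -19.3 kcal/mol in electronic energy between the minima at the two ends of the path at B3LYP-D3(BJ)/def2-SVP in the gas phase.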